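Take the step as drawn and look for the groups on and next to the reacting atoms: `C[S@@+:5]([CH2-:4])[C@H:1](C)[CH3:2]>>C[S:5][CH3:4].C[CH:1]=[CH2:2]`. As drawn, from left to right, this step is an alpha',beta elimination of a free sulfonium ylide over five centres, the ylide carbon taking the beta hydrogen, giving an alkene and a sulfide. What do you have on the left? One molecule, `[CH2-][S@+](C)C(C)C`, with a formal positive charge on S5 and a formal negative charge on the ylide carbon C4, which is bonded to S5. A methyl group sits on S5, and a second one sits on C1, the branching carbon of the isopropyl group. C2 is the carbon next to C1 that carries H2. And on the right? You have two molecules: the sulfide `C[S:5][CH3:4]`, which is dimethyl sulfide, and the alkene `[CH2:2]=[CH:1]C`, which is propene. Which bond is new? H2-C4 forms, and C4 is now a methyl carbon. Which bonds are gone? H2-C2 breaks, and C1-S5 breaks, the bond that joined the two product molecules. C2-C1 rises to a double bond. The sulfide and the alkene carry no formal charges. The class is one in which one molecule becomes two; a single level serves throughout, B3LYP-D3(BJ)/def2-SVP in the gas phase, for geometries and harmonic frequencies too; each reaction energy is the difference between the separate, relaxed molecules of the two sides: what the product side has, less what the reactant side has. For this step the calculation gives a reaction energy of -29.4 kcal/mol in electronic energy and of -30.7 kcal/mol with zero-point energy: its correction is -1.3 kcal/mol. Every vibration keeps some energy even at absolute zero, its zero-point energy; one molecule ends as two, so some vibrations have turned into free motion, and the product side holds less zero-point energy. Class aside, over 8,144 computed steps in which one molecule becomes two, none larger than 24 non-hydrogen atoms, the median correction is -3.8 kcal/mol, four in five from -5.0 kcal/mol to -2.4 kcal/mol; so a step of no known class is estimated by its electronic reaction energy less 3.8 kcal/mol, with 1.4 kcal/mol as the margin. Within the class, over 50 counted steps, the correction has its median at -1.2 kcal/mol; -1.7 kcal/mol to -1.0 kcal/mol holds four of five; this step lies inside that range. The reaction energy with zero-point energy of a further step of this class is estimated by its electronic reaction energy less 1.2 kcal/mol, the margin being 0.5 kcal/mol, as far as that range reaches from the median; a margin here is on the correction alone, not on the reaction energy's own accuracy. Worked on this step, the rule by the count of molecules gives -33.2 kcal/mol; computed: -30.7 kcal/mol; 2.5 kcal/mol apart, outside the count's margin of 1.4 kcal/mol. The class's rule yields -29.4 kcal/mol less 1.2 kcal/mol, that is -30.6 kcal/mol, and leaves 0.1 kcal/mol to the computed -30.7 kcal/mol: inside the class's margin of 0.5 kcal/mol; on this step the class's rule is the closer of the two.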